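Which groups sit on the reacting atoms can be read from the reaction as drawn, `CC(C)C[C:3]#[N+:2][CH-:4][CH:6]=[C:10](C)[CH3:7]>>CC(C)C/[CH:3]=[N:2]/[CH:4]=[CH:6]\[C:10](C)=[CH2:7]`. On the left, C3 carries an isobutyl group and a triple bond to N2, which bears the positive formal charge. N2 is joined to C4, the carbon with the negative formal charge. C4 is joined to C6, C6 is double-bonded to C10, and C10 carries a methyl group as well as C7, a second methyl group that holds H7.

The step drawn here, read from left to right, is a [1,6] shift of hydrogen from a methyl group, cis to the dipole on the far carbon of the vinyl group, to the nitrile carbon of a C-vinyl nitrile ylide, giving a 2-azatriene.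

Comparing the two sides of the drawing, H7-C3 forms and H7-C7 breaks. C7-C10 rises to a double bond, C6-C4 rises to a double bond, C10-C6 drops to a single bond, and C3-N2 drops to a double bond. How high is the barrier to this transfer of hydrogen? What becomes of that number as one kind of energy replaces another, and in which direction does each replacement take it?

Any answer needs a stated convention: the setting, unless another is named: electronic energy, ωB97M-V/def2-TZVP//B3LYP-D3(BJ)/def2-SVP, the gas phase, with a barrier measured from the reactant at its lowest located minimum. The calculation places the saddle point at a 14.7 kcal/mol barrier at ωB97M-V/def2-TZVP//B3LYP-D3(BJ)/def2-SVP in the gas phase, in electronic energy, above the reactant at its lowest located minimum.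

The first correction is the zero-point energy, and with it the saddle point stands at a 12.6 kcal/mol barrier at ωB97M-V/def2-TZVP//B3LYP-D3(BJ)/def2-SVP in the gas phase, in electronic energy with zero-point energy, above the reactant at its lowest located minimum. The same correction can also be stated as a shift: at B3LYP-D3(BJ)/def2-SVP in the gas phase, electronic energy with zero-point energy in place of electronic energy lowers the barrier, counted from the reactant at its lowest located minimum, by 2.1 kcal/mol. Enthalpy is the next kind of energy, and the step then has an 11.7 kcal/mol barrier at ωB97M-V/def2-TZVP//B3LYP-D3(BJ)/def2-SVP in the gas phase, in enthalpy, above the reactant at its lowest located minimum. Stated as a shift, at B3LYP-D3(BJ)/def2-SVP in the gas phase, enthalpy in place of electronic energy lowers the barrier, counted from the reactant at its lowest located minimum, by 3.0 kcal/mol.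

The free energy of activation is the difference in Gibbs free energy between the transition state and the reactant, the quantity that enters a rate through transition-state theory. For this step the computed value is a 14.7 kcal/mol barrier at ωB97M-V/def2-TZVP//B3LYP-D3(BJ)/def2-SVP in the gas phase, in free energy (harmonic, 1 atm), above the reactant at its lowest located minimum. As a shift, at B3LYP-D3(BJ)/def2-SVP in the gas phase, free energy (harmonic, 1 atm) in place of electronic energy moves the barrier, counted from the reactant at its lowest located minimum, by 0.0 kcal/mol: the two values count as about the same.

The treatment of the low modes is a further choice, and the Grimme treatment yields a 14.0 kcal/mol barrier at ωB97M-V/def2-TZVP//B3LYP-D3(BJ)/def2-SVP in the gas phase, in free energy (low modes after Grimme, 1 atm), above the reactant at its lowest located minimum. Its shift can be given as well: at B3LYP-D3(BJ)/def2-SVP in the gas phase, free energy (low modes after Grimme, 1 atm) in place of electronic energy moves the barrier, counted from the reactant at its lowest located minimum, by 0.7 kcal/mol: the two values count as about the same. The standard state is the last choice, and the harmonic treatment then yields a 14.7 kcal/mol barrier at ωB97M-V/def2-TZVP//B3LYP-D3(BJ)/def2-SVP in the gas phase, in free energy (harmonic, 1 M), above the reactant at its lowest located minimum. The Grimme treatment in that standard state yields a 14.0 kcal/mol barrier at ωB97M-V/def2-TZVP//B3LYP-D3(BJ)/def2-SVP in the gas phase, in free energy (low modes after Grimme, 1 M), above the reactant at its lowest located minimum.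

Where does the step lead? It ends at the product on the right of the drawing.

The step has a reaction energy of -22.7 kcal/mol at ωB97M-V/def2-TZVP//B3LYP-D3(BJ)/def2-SVP in the gas phase, in electronic energy, between the minima at the two ends of the path.

It also has a reaction energy of -16.8 kcal/mol at B3LYP-D3(BJ)/def2-SVP in the gas phase, in electronic energy, between the minima at the two ends of the path.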